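The reactant end of the path holds two partners, a five-membered ring and one water molecule, and the whole step reads `Fc1c[c:2](=[O:7])[nH:9]o1.[OH2:3]>>Fc1c[c:2]([OH:7])[n:9]o1.[OH2:3]`. In the ring, C2 carries the oxygen O7 through a double bond and is also bonded to N9, and N9 carries H9. N9 is further bonded to the ring oxygen, and that oxygen to the carbon bearing fluorine. The water oxygen O3 carries H3 and a second, unnamed hydrogen.

Read across the arrow, H9 has gone from N9 to O3, and H3 has gone from O3 to O7. Two bonds form, H9-O3 and O7-H3, and two break, H9-N9 and O3-H3. O3 stands in a water molecule on both sides of the arrow, holding a different hydrogen on the right. C2-O7 drops to a single bond, and C2-N9 gains double-bond character. As drawn, from left to right, this step is a tautomerisation by a 1,3-proton shift over one relay molecule.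

Two conventions apply from here on. Bond orders are Wiberg bond orders in the IAO basis. What follows is electronic energy at B3LYP-D3(BJ)/ma-def2-SVP (with p functions on hydrogen) in a conductor-like polarizable continuum model of water, with each barrier counted from the complex of the two partners, wherever nothing else is named; the geometries were optimised in that medium too.

Where does the transition state lie on the stretch in which these four bonds change? 40% of the stretch of the path in which the bonds change lies before the transition state. Judged by how far the bond changes have come, the transition state is early.

Look at H9, between N9 and O3, and at H3, between O3 and O7. At 40% of the stretch of the path in which the bonds change, the electronic energy at B3LYP-D3(BJ)/ma-def2-SVP (with p functions on hydrogen) in a conductor-like polarizable continuum model of water is 14.3 kcal/mol above the complex of the two partners, with H9-O3 at 1.14 Å (bond order 0.49), O7-H3 at 1.53 Å (0.23), H9-N9 at 1.38 Å (0.38), O3-H3 at 1.05 Å (0.63).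

How do the two new bonds, H9-O3 and O7-H3, stand against each other at the transition state? At the transition state, H9-O3 is further along than O7-H3.

How high is the climb to the transition state? The calculation gives a 14.3 kcal/mol barrier at B3LYP-D3(BJ)/ma-def2-SVP (with p functions on hydrogen) in a conductor-like polarizable continuum model of water, in electronic energy, above the complex of the two partners. Beside it stands a 15.4 kcal/mol barrier at ωB97M-V/def2-TZVP//B3LYP-D3(BJ)/ma-def2-SVP (with p functions on hydrogen) in a conductor-like polarizable continuum model of water, in electronic energy, above the complex of the two partners.

Do the two bonds at H3, O7-H3 and O3-H3, change together or one after the other? Along the path O7-H3 and O3-H3 change together.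

And what of the two bonds at H9, H9-N9 and H9-O3? H9-N9 has made half of its change by 39% of the stretch of the path in which the bonds change, and H9-O3 has made half of its change by 38% of that stretch. The path runs in one stage.

Turn now to H3 at O7 and to H9 at O3. At 98% of the stretch of the path in which the bonds change, the electronic energy at B3LYP-D3(BJ)/ma-def2-SVP (with p functions on hydrogen) in a conductor-like polarizable continuum model of water is 0.9 kcal/mol above the complex of the two partners, with H9-O3 at 0.98 Å (bond order 0.76), O7-H3 at 1.00 Å (0.70), H9-N9 at 1.82 Å (0.11), O3-H3 at 1.68 Å (0.15). The step as a whole carries a -0.9 kcal/mol reaction energy at B3LYP-D3(BJ)/ma-def2-SVP (with p functions on hydrogen) in a conductor-like polarizable continuum model of water, in electronic energy, between the minima at the two ends of the path.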